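`C/[N+:2]([CH2-:5])=[CH:6]/C.C[C:8]#[C:7]c1ccoc1`

What is the barrier of this step, when one and the same saddle point seems to come with several numbers?

Start with the structures, before any number. In the first partner C5 is a methylene end on N2, and C6, on the other side of N2, carries a methyl group. N2 carries a methyl group of its own. In the second partner C8 carries a methyl group and C7 carries the furan ring. The reaction as drawn is `C/[N+:2]([CH2-:5])=[CH:6]/C.C[C:8]#[C:7]c1ccoc1>>C[N:2]1[CH2:5][C:7](c2ccoc2)=[C:8](C)[C@@H:6]1C`.

As drawn, from left to right, this step is a 1,3-dipolar cycloaddition of an azomethine ylide to an alkyne.

Two bonds form, C5-C7 and C6-C8, and a five-membered ring closes.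

From these structures the forecaster reasoned that the dipole would have a small gap to the alkyne's empty orbital, so the step should be fast. It reasoned that the alkyne had no electron-withdrawing group and only weak conjugation with the furan, so the barrier should be higher than with an ester on the alkyne. It expected an extra cost where the methyl groups on C6 and C8 meet. On the reaction energy the forecaster reasoned that two pi bonds would be traded for two new carbon-carbon sigma bonds. It expected the charge separation of the dipole to vanish and the ring double bond to stay conjugated with the furan. It concluded that the step should run downhill.

Now for the numbers, and one convention comes with them: energies are given in electronic energy at ωB97M-V/def2-TZVP//B3LYP-D3(BJ)/def2-SVP in the gas phase and a barrier is counted from the separated molecules, unless something else is named. The calculation gives a 4.2 kcal/mol barrier at ωB97M-V/def2-TZVP//B3LYP-D3(BJ)/def2-SVP in the gas phase, in electronic energy, above the separated molecules. The blind forecast of 12.0 kcal/mol for the barrier in electronic energy above the separated molecules at ωB97M-V/def2-TZVP//B3LYP-D3(BJ)/def2-SVP in the gas phase turned out 7.8 kcal/mol too high.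

Let us go through the kinds of energy. With zero-point energy, the saddle point has a 5.9 kcal/mol barrier at ωB97M-V/def2-TZVP//B3LYP-D3(BJ)/def2-SVP in the gas phase, in electronic energy with zero-point energy, above the separated molecules. In enthalpy, we find a 5.2 kcal/mol barrier at ωB97M-V/def2-TZVP//B3LYP-D3(BJ)/def2-SVP in the gas phase, in enthalpy, above the separated molecules. Free energy is the next kind, and the harmonic treatment yields a 19.0 kcal/mol barrier at ωB97M-V/def2-TZVP//B3LYP-D3(BJ)/def2-SVP in the gas phase, in free energy (harmonic, 1 atm), above the separated molecules. Treating the low modes after Grimme brings a 19.5 kcal/mol barrier at ωB97M-V/def2-TZVP//B3LYP-D3(BJ)/def2-SVP in the gas phase, in free energy (low modes after Grimme, 1 atm), above the separated molecules.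

A standard state names the concentration at which the free energy of each dissolved species is counted, and the molar standard state counts every species at unit molarity in place of a fixed gas pressure.

On that footing the harmonic treatment yields a 17.1 kcal/mol barrier at ωB97M-V/def2-TZVP//B3LYP-D3(BJ)/def2-SVP in the gas phase, in free energy (harmonic, 1 M), above the separated molecules. The low-mode treatment brings a 17.6 kcal/mol barrier at ωB97M-V/def2-TZVP//B3LYP-D3(BJ)/def2-SVP in the gas phase, in free energy (low modes after Grimme, 1 M), above the separated molecules.

Then there is the starting point of the count. The two partners also form a complex, and from it the calculation has an 8.3 kcal/mol barrier at ωB97M-V/def2-TZVP//B3LYP-D3(BJ)/def2-SVP in the gas phase, in electronic energy, above the complex of the two partners. Counted from the complex of the two partners the barrier in electronic energy at B3LYP-D3(BJ)/def2-SVP in the gas phase is 5.6 kcal/mol higher than counted from the separated molecules. One caution: in a basis of this size each partner borrows the other's basis functions once the two are close, which lowers the complex and the transition state by a few kcal/mol against the separated molecules (basis-set superposition).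

Where does the step lead? It ends with a -79.6 kcal/mol reaction energy at ωB97M-V/def2-TZVP//B3LYP-D3(BJ)/def2-SVP in the gas phase, in electronic energy, between the minima at the two ends of the path. The geometry level has a -75.7 kcal/mol reaction energy at B3LYP-D3(BJ)/def2-SVP in the gas phase, in electronic energy, between the minima at the two ends of the path. The separated molecules give a -83.8 kcal/mol reaction energy at ωB97M-V/def2-TZVP//B3LYP-D3(BJ)/def2-SVP in the gas phase, in electronic energy, between the separate, relaxed molecules of the two sides. The blind forecast of -56.0 kcal/mol for the reaction energy in electronic energy between the separate, relaxed molecules of the two sides at ωB97M-V/def2-TZVP//B3LYP-D3(BJ)/def2-SVP in the gas phase turned out 27.8 kcal/mol too high.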